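`O=[N+]([O-])c1c[cH:4][cH:1][cH:6][c:2]1[O:9][CH2:8][CH:11]=[CH2:7]`

Two bonds to deal with. C6-C7 forms. O9-C8 breaks. I start there and read the rest off the drawings.

The reactant is `O=[N+]([O-])c1c[cH:4][cH:1][cH:6][c:2]1[O:9][CH2:8][CH:11]=[CH2:7]`. An allyl group hangs on the ring through O9: the chain runs O9, C8, C11, C7, and C7 is the free methylene end. O9 sits on ring carbon C2. One neighbour of C2 carries the nitro group. The other neighbour is C6, which bears a hydrogen. That is the carbon C7 has to reach.

The product is `O=[N+]([O-])C1=C[CH:4]=[CH:1][C@H:6]([CH2:7][CH:11]=[CH2:8])[C:2]1=[O:9]`. Now the allyl group sits on C6, attached through C7. The double bond of the chain has moved: C8-C11 rises to a double bond, C11-C7 drops to a single bond. C2-O9 rises to a double bond, so the ether oxygen ends as a carbonyl oxygen. C6 now has four single bonds. The ring keeps two double bonds as drawn, one of them between C1 and C4.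

I count the atoms that carry the change: C6, C2, O9, C8, C11, C7. They close a ring of six at the transition state, and its shape in the calculation is a boat. A changing bond also lies outside that ring, on the C1 and C4 side.

My questions. How high is the barrier? Where on the path does the transition state lie? Do the two bonds change together, or one after the other?

I need conventions. For energies: barriers are counted from the minimum at the reactant end of the path; unless something else is named they are given in electronic energy, in the gas phase, at B3LYP-D3(BJ)/def2-SVP. For bonds: the bond orders are of Wiberg's kind, in the IAO basis.

Now I walk the path from the reactant end. I look at the gap between C6 and C7, and at the ether bond to C8. 3% into the stretch of the path in which the bonds change, the electronic energy at B3LYP-D3(BJ)/def2-SVP in the gas phase stands at 15.1 kcal/mol above the minimum at the reactant end of the path; C6-C7 is 2.72 Å long (bond order 0.03), O9-C8 is 1.53 Å long (0.84).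

Next I want the top. On the position, the transition state lies at 57% of the stretch of the path in which the bonds change. At that top the computed path shows a barrier of 36.2 kcal/mol in electronic energy above the minimum at the reactant end of the path at B3LYP-D3(BJ)/def2-SVP in the gas phase. The same geometries, taken to the second method, yield a barrier of 43.3 kcal/mol in electronic energy above the minimum at the reactant end of the path at ωB97M-V/def2-TZVP//B3LYP-D3(BJ)/def2-SVP in the gas phase.

I move past the top, toward the product. Same two distances, same two bond orders. How do the new carbon-carbon contact and the old carbon-oxygen contact stand there? 73% into the stretch of the path in which the bonds change, the electronic energy at B3LYP-D3(BJ)/def2-SVP in the gas phase stands at 34.3 kcal/mol above the minimum at the reactant end of the path; C6-C7 is 2.05 Å long (bond order 0.56), O9-C8 is 2.40 Å long (0.10).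

One question is left, the sequence. As for that, along the path O9-C8 changes before C6-C7.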